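Take nothing on trust. Start at the reactant end of the path, where every bond is still as drawn: `O=C1CC/[N+:1](=[CH:2]\c2ccc(F)cc2)[N-:3]1.C[CH:9]=[O:7]>>C[C@H:9]1[N:3]2C(=O)CC[N:1]2[C@H:2](c2ccc(F)cc2)[O:7]1`. As drawn, from left to right, this step is a 1,3-dipolar cycloaddition of an azomethine imine to a carbonyl group.

The dipole `O=C1CC/[N+:1](=[CH:2]\c2ccc(F)cc2)[N-:3]1` has a ring of five members: a carbonyl carbon, two methylene carbons and two nitrogen atoms. N1 carries the formal plus charge and a double bond to C2, and C2 bears the fluorophenyl group. N3 carries the formal minus charge and is bonded to N1 and to the carbonyl carbon of the ring. The partner `C[CH:9]=[O:7]` has a methyl group on C9 and a double bond between C9 and O7.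

Now compare the two sides of the arrow, atom by atom. C2-O7 forms, and N3-C9 forms. C2-N1 drops to a single bond, and O7-C9 drops to a single bond. The product `C[C@@H]1O[C@@H](c2ccc(F)cc2)N2CCC(=O)N12` holds two five-membered rings that share a nitrogen-nitrogen bond, and it carries no formal charge. All of this is read from the drawings. Where the energy goes is another matter, and it needs its terms stated plainly. Unless something else is named, an energy here is an electronic energy at B3LYP-D3(BJ)/def2-SVP in the gas phase and a barrier is counted from the complex of the two partners. Likewise, bond orders are Wiberg bond orders in the IAO basis and charges are IAO charges.

Where on the path does the transition state lie? 62% of the stretch of the path in which the bonds change lies before the transition state. How far apart do C2 and O7 stand there, and N3 and C9? At 62% of the stretch of the path in which the bonds change, the electronic energy at B3LYP-D3(BJ)/def2-SVP in the gas phase is 12.9 kcal/mol above the complex of the two partners, with C2-O7 at 2.04 Å (bond order 0.32), N3-C9 at 1.85 Å (0.53). The shape at this saddle point is exo, with the methyl group on C9 pointing away from N1, the dipole's middle atom.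

And how high is the climb, counted at each of the two levels? The calculation gives a barrier of 12.9 kcal/mol at B3LYP-D3(BJ)/def2-SVP in the gas phase, in electronic energy, above the complex of the two partners. Beside it stands a barrier of 11.0 kcal/mol at ωB97M-V/def2-TZVP//B3LYP-D3(BJ)/def2-SVP in the gas phase, in electronic energy, above the complex of the two partners. How far have C2-O7 and N3-C9 come by bond order at the transition state? The two forming bonds have made 45% of their change in bond order at the transition state, on average: by that measure (under 40% early, over 60% late) it is central; where it lies on the way, in per cent of the stretch, is another measure. Along the path the bonds change in one stage.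

Past the saddle point, look again at the same atoms. In the drawn product, O7 stays bonded to C9, N3 stays bonded to N1, and C2 stays bonded to N1. How far apart are C2 and O7 further along, and N3 and C9? At 97% of the stretch of the path in which the bonds change, the electronic energy at B3LYP-D3(BJ)/def2-SVP in the gas phase is 4.9 kcal/mol below the complex of the two partners, with C2-O7 at 1.50 Å (bond order 0.86), N3-C9 at 1.52 Å (0.90). Beware: the point at 97% of that stretch is not the path's end: its energy stands 7.0 kcal/mol above the minimum at the product end of the path. For the whole path, the figure is a -11.9 kcal/mol reaction energy at B3LYP-D3(BJ)/def2-SVP in the gas phase, in electronic energy, between the minima at the two ends of the path. For steps of this kind the more reliable ωB97M-V/def2-TZVP puts the reaction energy about 7 kcal/mol lower than B3LYP-D3(BJ)/def2-SVP does, which would make it about -19 kcal/mol for this step.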